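A: Start from the ring itself, `C[C@@H:6]1[C:2](=O)[NH:7][C@@H:9]1C`. It has four atoms: C6, C2, N7 and C9. C2 carries the doubly bonded oxygen, N7 carries a hydrogen, and C6 and C9 carry one carbon substituent apiece.

B: And the products?

A: `C/[CH:6]=[CH:9]\C` and `O=[C:2]=[NH:7]`. The ring opens on two opposite sides. C6-C2 breaks and C9-N7 breaks. The other two sides stay: C9-C6 rises to a double bond in the four-carbon product, and N7-C2 rises to a double bond in the small fragment that keeps the oxygen.

B: So the four reacting atoms are the four ring atoms, and they make up the ring of four at the saddle point. Before anything is worked out for this molecule, what do we have to lean on?

A: A set of relatives.

What makes these reactions one class: C6-C2 and C9-N7 break, and C9-C6 and N7-C2 change their bond order; one reactant molecule; the RGD1 data set, computed anew at B3LYP-D3(BJ)/def2-SVP. Nothing else is shared by rule.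

The numbers of the class are counted over the 40 reactions of this class from the RGD1 data set that we have computed anew, each with a path of our own that joins its two ends.

B: Geometry before energy, then. How long are the two breaking bonds at the saddle points of that set?

A: For the carbon-carbon bond the spread runs from a 10th-percentile C6-C2 length of 1.69 Å at the transition states of the class to a 90th-percentile C6-C2 length of 2.57 Å. For the carbon-nitrogen bond the spread starts at a 10th-percentile C9-N7 length of 1.61 Å.

B: What does that give for our molecule, bond by bond?

A: For the carbon-carbon bond, the class card's estimate of 1.89 Å for C6-C2 at the transition state, made without this reaction, came out 0.05 Å too long. For the carbon-nitrogen bond, the class card's estimate of 2.14 Å for C9-N7 at the transition state, made without this reaction, came out 0.14 Å too short.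

B: State the optimised saddle point itself, so that both lengths stand side by side.

A: It has C6-C2 at 1.84 Å and C9-N7 at 2.28 Å at the transition state.

B: Lengths of two different kinds of bond are awkward to set against one another. Which of the two breaking bonds has come further?

A: That needs a measure: by bond order is meant the Wiberg bond order in the IAO basis, at B3LYP-D3(BJ)/def2-SVP. On that measure, at the transition state, C6-C2 is less advanced than C9-N7.

B: And where along the path does the saddle point lie?

A: In the calculation, this is a late transition state.

B: Now the energies. Under what convention?

A: For what comes next, the level is ωB97M-V/def2-TZVP//B3LYP-D3(BJ)/def2-SVP in the gas phase and the energies are given in electronic energy, unless something else is named; a barrier is counted from the minimum at the reactant end of the path.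

B: What is the anchor?

A: The set has a median barrier of the class of 51.0 kcal/mol in electronic energy above the minimum at the reactant end of the path. Around it stand a 10th-percentile barrier of the class of 37.8 kcal/mol and a 90th-percentile barrier of the class of 75.7 kcal/mol.

B: That median is a number of the set and is not this reaction's barrier. What came out for this ring when it was kept out of the count?

A: Here the class card's estimate of 50.1 kcal/mol for the barrier in electronic energy above the minimum at the reactant end of the path at ωB97M-V/def2-TZVP//B3LYP-D3(BJ)/def2-SVP in the gas phase, made without this reaction, came out 1.7 kcal/mol too low.

B: How does such a procedure do across the set?

A: The count over the set yields a mean absolute error of 11.5 kcal/mol for the card's own estimate of the barrier in electronic energy (the median of the other members), each member left out in turn.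

B: Then the molecule's own values. How high is the climb?

A: The computed path has a barrier of 51.8 kcal/mol in electronic energy above the minimum at the reactant end of the path at ωB97M-V/def2-TZVP//B3LYP-D3(BJ)/def2-SVP in the gas phase.

B: And where do the two fragments end up relative to the ring?

A: The same path closes with a reaction energy of 11.9 kcal/mol in electronic energy between the minima at the two ends of the path at ωB97M-V/def2-TZVP//B3LYP-D3(BJ)/def2-SVP in the gas phase.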